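`FC(F)(F)[C@@H:1]([CH:3]=[CH2:4])[CH2:9][C:8](c1ccccc1)=[CH2:2]`

The trifluoromethyl group sits on C1, a carbon that also carries one hydrogen, the vinyl unit made of C3 and C4, and the methylene C9. The phenyl group sits on C8, the other neighbour of C9, and C8 is doubly bonded to the methylene end C2. So C1 and C9 stand between the two double bonds of the reactant. Each of the two groups lies directly on a reacting atom, whereas the methylene ends C4 and C2 carry neither. As drawn, the step is `FC(F)(F)[C@@H:1]([CH:3]=[CH2:4])[CH2:9][C:8](c1ccccc1)=[CH2:2]>>FC(F)(F)/[CH:1]=[CH:3]/[CH2:4][CH2:2][C:8](c1ccccc1)=[CH2:9]`.

The step drawn here, read from left to right, is a Cope rearrangement.

Reading the two sides against each other, C4-C2 forms and C1-C9 breaks. C3-C1 rises to a double bond, and so does C9-C8. C4-C3 drops to a single bond, and so does C8-C2. All of these bonds join atoms of one chain, C4, C3, C1, C9, C8 and C2, and the new bond closes that chain end to end. Neither the phenyl ring nor the carbon of the trifluoromethyl group appears among the bonds that change. On the right-hand side the trifluoromethyl group therefore stands on a double-bonded carbon, drawn trans to C4 across C1 and C3, and C8 keeps the phenyl group and now has C9 as its double-bonded end.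

What should one expect from the structures alone? The forecaster reasoned that the phenyl group and the trifluoromethyl group would both make the step exothermic (probably a mistake for the phenyl group, which is conjugated with the same kind of double bond in reactant and product), and that an exothermic step should have an early transition state. The forecaster argued that C1 would gain relief as its bond broke and, probably wrongly, that the phenyl group would stabilise the loosening at C9 (the group sits on C8, the middle carbon of that allyl unit, where it can do little for C9), so C1-C9 should change before C4-C2. The forecaster judged that the phenyl group should lower the barrier and that the trifluoromethyl group should add a small penalty only. The forecaster inferred a figure for the barrier from these two effects. The forecaster concluded that the path would run in one stage through one transition state.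

The calculation can now be followed along the path. In what follows, energies are given in electronic energy at B3LYP-D3(BJ)/def2-SVP in the gas phase, unless something else is named, and a barrier is counted from the minimum at the reactant end of the path. Throughout, by bond order is meant the Wiberg bond order in the IAO basis, by charge the IAO charge. Two atom pairs deserve attention: C4 with C2, which share no bond in the reactant, and C1 with C9, which do. The first point to examine gives the distance across the first pair and the bond within the second. 1% into the stretch of the path in which the bonds change, the electronic energy at B3LYP-D3(BJ)/def2-SVP in the gas phase stands at 10.1 kcal/mol above the minimum at the reactant end of the path; C4-C2 is 2.60 Å long (bond order 0.06), C1-C9 is 1.58 Å long (0.93).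

Attention then moves to the crest of the path. Where along this stretch does the transition state lie? The transition state comes at 49% of the stretch of the path in which the bonds change. The calculation describes it as a chair, with the reacting atoms in a ring of six atoms. How high does that crest stand? The climb comes out as a 30.2 kcal/mol barrier in electronic energy above the minimum at the reactant end of the path at B3LYP-D3(BJ)/def2-SVP in the gas phase. Beside it stands a 36.7 kcal/mol barrier in electronic energy above the minimum at the reactant end of the path at ωB97M-V/def2-TZVP//B3LYP-D3(BJ)/def2-SVP in the gas phase. On the height of the crest, the blind forecast of 30.0 kcal/mol for the barrier in electronic energy above the minimum at the reactant end of the path at B3LYP-D3(BJ)/def2-SVP in the gas phase was 0.2 kcal/mol too low, which counts as a hit. The blind forecast that the path would run in one stage holds: the path runs in one stage. As for the place of the saddle point on the path, the forecast that the transition state would be early does not hold: judged by how far the bond changes have come, the transition state is central.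

The remaining question concerns the two bonds themselves. Do they change together or one after the other? C4-C2 reaches half of its change at 40% of the stretch of the path in which the bonds change. C1-C9 reaches half of its change at 57% of that stretch. At the transition state, C1-C9 is less advanced than C4-C2. Regarding the sequence of the two bonds, the blind forecast that C1-C9 would change before C4-C2 along the path does not hold: along the path C1-C9 lags behind C4-C2.

On the far side of the saddle point the same two atom pairs remain the thing to read. The next point to examine shows them once more. 74% into the stretch of the path in which the bonds change, the electronic energy at B3LYP-D3(BJ)/def2-SVP in the gas phase stands at 21.2 kcal/mol above the minimum at the reactant end of the path; C4-C2 is 1.63 Å long (bond order 0.89), C1-C9 is 2.22 Å long (0.20). At 74% of that stretch the path is not yet at its end: the energy there lies 21.4 kcal/mol above the minimum at the product end of the path. For the step as a whole, the calculation gives a -0.2 kcal/mol reaction energy in electronic energy between the minima at the two ends of the path at B3LYP-D3(BJ)/def2-SVP in the gas phase.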